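The bonds that have to be made and broken are read off the labelled drawing: `C/[CH:9]=[CH:8]/[CH:6]=[CH:4]\[C:1](c1cccnc1)=[C:2]=O>>C[C@@H:9]1[CH:8]=[CH:6][CH:4]=[C:1](c2cccnc2)[C:2]1=O`. As drawn, from left to right, this step is a six-electron ring closure of a dienylketene to a cyclohexa-2,4-dienone. C2-C9 forms, and it is the one new connection between atoms that stand apart in the reactant. No pair of bonded atoms is parted; what goes is double-bond character. C2-C1 drops to a single bond, C4-C6 drops to a single bond and C8-C9 drops to a single bond. C1-C4 rises to a double bond, and C6-C8 rises to a double bond. The reactant is an open carbon chain, with the ketene carbon C2 at one end, doubly bonded to oxygen as well as to C1, and a methyl group on C9 at the other. Around C4-C6 the drawing places C1 and C8 on the same side, and around C8-C9 it places the methyl group and C6 on opposite sides. C1 bears a pyridine ring, bound through the carbon beta to its nitrogen. The product is a six-membered carbocycle, and C2 is now a ketone carbon within it. C9, with its methyl group and one hydrogen, is a stereocentre, drawn as a single configuration; the reactant has none.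

A single level serves throughout, B3LYP-D3(BJ)/def2-SVP in the gas phase, for geometries and harmonic frequencies too; for both reaction energies the reactant side's energy is taken off the product side's: a difference between the reactant and the product, each at its lowest located minimum; in this class one molecule becomes another. The electronic reaction energy of this step, -26.5 kcal/mol, becomes -24.3 kcal/mol with zero-point energy: the correction amounts to +2.2 kcal/mol. With the count of molecules unchanged no vibration is won from free motion or lost to it; each vibration holds zero-point energy even at absolute zero, and the correction comes from how stiff the vibrations are on either side. Leaving the class aside and counting all 14,077 computed steps in which one molecule becomes another, none larger than 26 non-hydrogen atoms, the correction has a median of 0.0 kcal/mol, and four in five lie between -0.9 kcal/mol and +1.8 kcal/mol; where no class is known, nothing is added to the electronic reaction energy; keep a margin of 1.8 kcal/mol. Set apart as this class, 127 counted steps show a median correction of +1.8 kcal/mol, with +1.6 kcal/mol to +2.3 kcal/mol for four in five; the step told here stands inside that range. With the class known, add 1.8 kcal/mol to a further step's electronic reaction energy to get the one with zero-point energy, with a margin of 0.5 kcal/mol, that range's farthest reach from its median; what the margin covers is the correction's spread, not the error of a reaction energy. Here the rule by the count of molecules leaves -26.5 kcal/mol as it stands, and the calculation gives -24.3 kcal/mol: a gap of 2.2 kcal/mol, outside that rule's margin of 1.8 kcal/mol. By the class's median, -26.5 kcal/mol plus 1.8 kcal/mol, the estimate for this step is -24.7 kcal/mol: a gap of 0.4 kcal/mol to the computed -24.3 kcal/mol, inside the class's margin of 0.5 kcal/mol; the nearer estimate is the class's.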